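`CC(=O)[N-:5][N+:8](C)=[CH2:4].C[C:7]#[C:2]CO`

Student: When somebody quotes the barrier of this cycloaddition, which number do they mean?

Tutor: Begin with the bonds. C4-C2 forms and N5-C7 forms, and these two new bonds join `CC(=O)[N-:5][N+:8](C)=[CH2:4]` to `C[C:7]#[C:2]CO`. C4 is the methylene end bound to the positively charged N8. N5 is the negatively charged nitrogen that carries the acetyl group. C2 is the alkyne carbon bearing the hydroxymethyl group, and C7 bears the methyl group. In the same step C4-N8 drops to a single bond and C2-C7 drops to a double bond. The outcome is the five-membered ring of `CC(=O)[N:5]1[N:8](C)[CH2:4][C:2](CO)=[C:7]1C`. How high is the saddle point, and how does the answer depend on what is counted?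

One convention comes before any energy: unless something else is named, an energy here is an electronic energy at ωB97M-V/def2-TZVP on geometries from B3LYP-D3(BJ)/def2-SVP in the gas phase, and a barrier is counted from the separated molecules. On that footing the calculation gives a 13.8 kcal/mol barrier in electronic energy above the separated molecules at ωB97M-V/def2-TZVP//B3LYP-D3(BJ)/def2-SVP in the gas phase.

Now we go through the kinds of energy in turn. With the vibrational ground state included, the same saddle point has a 15.0 kcal/mol barrier in electronic energy with zero-point energy above the separated molecules at ωB97M-V/def2-TZVP//B3LYP-D3(BJ)/def2-SVP in the gas phase. The thermal terms lead to a 14.4 kcal/mol barrier in enthalpy above the separated molecules at ωB97M-V/def2-TZVP//B3LYP-D3(BJ)/def2-SVP in the gas phase. Next comes a 29.3 kcal/mol barrier in free energy (harmonic, 1 atm) above the separated molecules at ωB97M-V/def2-TZVP//B3LYP-D3(BJ)/def2-SVP in the gas phase. As for the size of that change, going from electronic energy to free energy (harmonic, 1 atm) at B3LYP-D3(BJ)/def2-SVP in the gas phase raises the barrier, counted from the separated molecules, by 15.5 kcal/mol.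

Soft vibrations can be handled in another way. In the treatment after Grimme, the entropy of each vibration lies between that of a harmonic oscillator and that of a free rotor, moving toward the rotor as the vibration gets softer, while zero-point energy and enthalpy stay harmonic. Treated so, the step has a 28.9 kcal/mol barrier in free energy (low modes after Grimme, 1 atm) above the separated molecules at ωB97M-V/def2-TZVP//B3LYP-D3(BJ)/def2-SVP in the gas phase. A change of standard state on top of this yields a 27.0 kcal/mol barrier in free energy (low modes after Grimme, 1 M) above the separated molecules at ωB97M-V/def2-TZVP//B3LYP-D3(BJ)/def2-SVP in the gas phase.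

What do other levels make of the same geometries? Set side by side, the barrier in electronic energy above the separated molecules in the gas phase, always with the saddle point and the minima on both sides as optimised at B3LYP-D3(BJ)/def2-SVP, comes to 8.5 kcal/mol at B3LYP-D3(BJ)/def2-SVP, 7.9 kcal/mol at B3LYP-D3(BJ)/6-31G(d), 11.4 kcal/mol at M06-2X/6-31G(d), 7.8 kcal/mol at PBE0-D3(BJ)/def2-SVP and 13.8 kcal/mol at ωB97M-V/def2-TZVP. Against the geometry's own level, in electronic energy in the gas phase, the change from B3LYP-D3(BJ)/def2-SVP to B3LYP-D3(BJ)/6-31G(d)//B3LYP-D3(BJ)/def2-SVP moves the barrier, counted from the separated molecules, by 0.6 kcal/mol, which counts as about the same. Likewise, in electronic energy in the gas phase, the change from B3LYP-D3(BJ)/def2-SVP to PBE0-D3(BJ)/def2-SVP//B3LYP-D3(BJ)/def2-SVP moves the barrier, counted from the separated molecules, by 0.7 kcal/mol, which counts as about the same. For the third functional, in electronic energy in the gas phase, the change from B3LYP-D3(BJ)/def2-SVP to M06-2X/6-31G(d)//B3LYP-D3(BJ)/def2-SVP raises the barrier, counted from the separated molecules, by 2.9 kcal/mol.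

The medium is the remaining item. For one continuum model, going from the gas phase to the SMD (solvation model based on density) continuum model of toluene at B3LYP-D3(BJ)/def2-SVP, in electronic energy, raises the barrier, counted from the separated molecules, by 1.2 kcal/mol. For the other solvent, going from the gas phase to the SMD (solvation model based on density) continuum model of acetonitrile at B3LYP-D3(BJ)/def2-SVP, in electronic energy, raises the barrier, counted from the separated molecules, by 1.6 kcal/mol.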